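What can be read off the drawings before any energy is asked for? In `[CH:9]#[N+:8][O-:1]` the carbon C9 bears one hydrogen and sits next to N8, which carries the formal positive charge, while O1 carries the negative one. In `C[C:6]1=[CH:3]C1` a methyl group stands on C6 and a hydrogen on C3, and both atoms belong to a three-membered ring. C9-C6 forms and O1-C3 forms, giving `C[C@@:6]12C[C@@H:3]1[O:1][N:8]=[CH:9]2`. At the transition state the reacting atoms form a ring of five atoms.

The forecaster reasoned that the double bond inside the small ring is the key to both energies. It reasoned that turning the two ring carbons tetrahedral would release extra energy, so the reaction should give off more than with an ordinary alkene. The forecaster thought that the saddle point would already share in that release, so the barrier should be low. It expected this orientation, with C9 going to the methyl-bearing carbon, to cost a small amount.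

Which convention is meant by the word barrier? To fix it: what follows is electronic energy at ωB97M-V/def2-TZVP on geometries from B3LYP-D3(BJ)/def2-SVP in the gas phase wherever nothing else is named, with each barrier counted from the separated molecules. The saddle point then stands at a barrier of 13.4 kcal/mol in electronic energy above the separated molecules at ωB97M-V/def2-TZVP//B3LYP-D3(BJ)/def2-SVP in the gas phase. The blind forecast of 7.0 kcal/mol for the barrier in electronic energy above the separated molecules at ωB97M-V/def2-TZVP//B3LYP-D3(BJ)/def2-SVP in the gas phase came out 6.4 kcal/mol too low. Concerning the energy of the whole step, the blind forecast of -62.0 kcal/mol for the reaction energy in electronic energy between the separate, relaxed molecules of the two sides at ωB97M-V/def2-TZVP//B3LYP-D3(BJ)/def2-SVP in the gas phase came out 9.8 kcal/mol too high.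

What does the kind of energy do to the count? Zero-point energy is the vibrational energy that a molecule keeps even in its lowest state. For this term, going from electronic energy to electronic energy with zero-point energy at B3LYP-D3(BJ)/def2-SVP in the gas phase raises the barrier, counted from the separated molecules, by 1.3 kcal/mol. One kind further, going from electronic energy to enthalpy at B3LYP-D3(BJ)/def2-SVP in the gas phase moves the barrier, counted from the separated molecules, by 0.3 kcal/mol, which counts as about the same. With free energy the calculation arrives at a barrier of 25.5 kcal/mol in free energy (harmonic, 1 atm) above the separated molecules at ωB97M-V/def2-TZVP//B3LYP-D3(BJ)/def2-SVP in the gas phase. Treating the low modes differently gives a barrier of 25.6 kcal/mol in free energy (low modes after Grimme, 1 atm) above the separated molecules at ωB97M-V/def2-TZVP//B3LYP-D3(BJ)/def2-SVP in the gas phase. A change of standard state leads to a barrier of 23.6 kcal/mol in free energy (harmonic, 1 M) above the separated molecules at ωB97M-V/def2-TZVP//B3LYP-D3(BJ)/def2-SVP in the gas phase.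

And from where is the count begun? The two partners form a complex on their way, and from it the computed climb is a barrier of 15.4 kcal/mol in electronic energy above the complex of the two partners at ωB97M-V/def2-TZVP//B3LYP-D3(BJ)/def2-SVP in the gas phase.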